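`C/[N:5]=[N+:7](\C)[N-:9]C.O=[N+]([O-])[CH:4]=[CH2:8]`

Five atoms, N5, N7, N9, C4 and C8, make up the ring of reacting atoms at the saddle point of `C/[N:5]=[N+:7](\C)[N-:9]C.O=[N+]([O-])[CH:4]=[CH2:8]>>C[N:5]1[N:7](C)[N:9](C)[C@@H:4]([N+](=O)[O-])[CH2:8]1`, and the shape of that transition state is exo. The step drawn here, read from left to right, is a 1,3-dipolar cycloaddition of an azimine to an alkene. In the drawn reactants, N5, N7 and N9 form a chain with a methyl group on each nitrogen, the formal positive charge on N7 and the formal negative charge on N9. C4 carries the nitro group, and C8 is the methylene end of the alkene. N5-C8 and N9-C4 are the new bonds. N5-N7 drops to a single bond, and C8-C4 drops to a single bond.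

The saddle point and the minima on both sides were optimised at B3LYP-D3(BJ)/def2-SVP, and every other level discussed here is a single point on those geometries. How high is the barrier at the geometry's own level, and what reaction energy goes with it? How far does each single point stand from that barrier?

What follows is electronic energy at B3LYP-D3(BJ)/def2-SVP in the gas phase, with each barrier counted from the separated molecules, wherever nothing else is named. The calculation assigns the step a 5.2 kcal/mol barrier above the separated molecules, in electronic energy at B3LYP-D3(BJ)/def2-SVP in the gas phase. Between its two ends lies a reaction energy of -36.9 kcal/mol between the separate, relaxed molecules of the two sides, in electronic energy at B3LYP-D3(BJ)/def2-SVP in the gas phase.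

The dispersion term comes up next, with the functional and basis set otherwise kept. That single point gives a 13.4 kcal/mol barrier above the separated molecules, in electronic energy at B3LYP/def2-SVP//B3LYP-D3(BJ)/def2-SVP in the gas phase. For the whole step it has a reaction energy of -29.1 kcal/mol between the separate, relaxed molecules of the two sides, in electronic energy at B3LYP/def2-SVP//B3LYP-D3(BJ)/def2-SVP in the gas phase. At B3LYP-D3(BJ)/def2-SVP, in electronic energy, the D3(BJ) dispersion term lowers the barrier, counted from the separated molecules, by 8.2 kcal/mol.

Another functional on the original basis set yields a 3.6 kcal/mol barrier above the separated molecules, in electronic energy at PBE0-D3(BJ)/def2-SVP//B3LYP-D3(BJ)/def2-SVP in the gas phase. The two ends of the step then stand at a reaction energy of -44.6 kcal/mol between the separate, relaxed molecules of the two sides, in electronic energy at PBE0-D3(BJ)/def2-SVP//B3LYP-D3(BJ)/def2-SVP in the gas phase. In electronic energy in the gas phase, the change from B3LYP-D3(BJ)/def2-SVP to PBE0-D3(BJ)/def2-SVP//B3LYP-D3(BJ)/def2-SVP lowers the barrier, counted from the separated molecules, by 1.6 kcal/mol.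

A third functional on that basis set comes to a 7.1 kcal/mol barrier above the separated molecules, in electronic energy at ωB97X-D/def2-SVP//B3LYP-D3(BJ)/def2-SVP in the gas phase. Its counterpart for the whole step is a reaction energy of -45.1 kcal/mol between the separate, relaxed molecules of the two sides, in electronic energy at ωB97X-D/def2-SVP//B3LYP-D3(BJ)/def2-SVP in the gas phase. In electronic energy in the gas phase, the change from B3LYP-D3(BJ)/def2-SVP to ωB97X-D/def2-SVP//B3LYP-D3(BJ)/def2-SVP raises the barrier, counted from the separated molecules, by 1.9 kcal/mol.

Now the basis sets. The original functional with dispersion, on a second basis set, gives a 5.7 kcal/mol barrier above the separated molecules, in electronic energy at B3LYP-D3(BJ)/6-31G(d)//B3LYP-D3(BJ)/def2-SVP in the gas phase. Between the two sides stands a reaction energy of -35.5 kcal/mol between the separate, relaxed molecules of the two sides, in electronic energy at B3LYP-D3(BJ)/6-31G(d)//B3LYP-D3(BJ)/def2-SVP in the gas phase. In electronic energy in the gas phase, the change from B3LYP-D3(BJ)/def2-SVP to B3LYP-D3(BJ)/6-31G(d)//B3LYP-D3(BJ)/def2-SVP moves the barrier, counted from the separated molecules, by 0.5 kcal/mol: the two values count as about the same.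

The third functional, on a further basis set, arrives at a 12.2 kcal/mol barrier above the separated molecules, in electronic energy at ωB97X-D/def2-TZVP//B3LYP-D3(BJ)/def2-SVP in the gas phase. The step as a whole carries a reaction energy of -36.6 kcal/mol between the separate, relaxed molecules of the two sides, in electronic energy at ωB97X-D/def2-TZVP//B3LYP-D3(BJ)/def2-SVP in the gas phase. In electronic energy in the gas phase, the change from B3LYP-D3(BJ)/def2-SVP to ωB97X-D/def2-TZVP//B3LYP-D3(BJ)/def2-SVP raises the barrier, counted from the separated molecules, by 7.0 kcal/mol.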